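What could the forecaster see, and what was hidden from it? It saw the two drawn structures, the list of changing bonds and the question asked; it saw no number of the calculation. The reactant is `[H]/N=C(\C)[C:4](O)([OH:1])[CH:6]=[CH2:9]`, and the product is `[H]/N=C(C)/[C:4](O)=[CH:6]\[CH2:9][OH:1]`. Reading the drawings side by side, a hydroxyl group changes its carbon: C4-O1 breaks and C9-O1 forms. Within the carbon chain, C9-C6 drops to a single bond and C4-C6 rises to a double bond. The four reacting atoms O1, C4, C6 and C9 make up a ring of four at the saddle point.

What has to be known to name a barrier from that alone? The forecaster reasoned that an oxygen bridging both termini of a three-carbon unit would overlap poorly with the two at once, and it reasoned that such a shift should be costly. It expected some relief from the second hydroxyl group on the quaternary carbon, whose lone pair could feed the electron deficiency that would develop there. The forecaster thought that the neighbouring imine carbon might spread positive charge further, which is probably mistaken, as an imine attached through its carbon withdraws electrons. It also expected the separation of charge inside the transition state to keep the barrier up where no medium surrounds the molecule. On geometry, the forecaster pictured the migrating hydroxyl group roughly above the middle of the allyl unit, with both carbon-oxygen contacts partial. It guessed that the two would be of like length, and that the forming one would be somewhat the longer. The forecaster concluded that the transition state should be central.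

Whose numbers are to answer this, and of what kind are they?

The RGD1 data set gives the saddle point and the energies: electronic energies at B3LYP-D3/TZVP in the gas phase, each side as the set optimised it. Ours, on the set's geometries, are the bond orders (Wiberg, IAO basis) and the IAO charges, at B3LYP-D3(BJ)/def2-SVP. The set assigned the saddle point to this reaction with a trained classifier, and it reports no path followed from it at a DFT level.

How long are the two contacts to oxygen? The saddle point shows 2.24 Å for C9-O1 and 2.31 Å for C4-O1 at the transition state. The guess that the forming contact would be the longer of the two did not hold. How much bonding sits in them? The calculation gives a C9-O1 bond order of 0.36 and a C4-O1 bond order of 0.27. On how much each has changed: C9-O1 has made 37% of its change in bond order, and C4-O1 has made 73% of its change in bond order. For the pair as a whole, the two forming and breaking bonds have made 55% of their change in bond order on average. Where does the charge sit? The calculation gives -0.77 e on O1 and 0.35 e on C4.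

How high is the climb? The calculation gives a 59.8 kcal/mol barrier above the reactant. What lies between the two sides? It gives a 0.7 kcal/mol reaction energy. For the way back there is a 59.2 kcal/mol reverse barrier above the product.

Now the verdicts, item by item. On the forming bond: the blind forecast of 2.10 Å for C9-O1 at the transition state was 0.14 Å too short, which counts as a hit. On the breaking bond: the forecast of 2.05 Å for C4-O1 was 0.26 Å too short. On the position of the saddle point: the blind forecast that the transition state would be central holds: the transition state is central. On the height: the blind forecast of 44.0 kcal/mol for the barrier was 15.8 kcal/mol too low.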